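`O=[S:2]1(=O)[CH2:4][CH:3]=[CH:7][C@@H:9]1C1CC1`

Two oxygens sit on sulfur S2 and a cyclopropyl group sits on carbon C9 in this reaction: `O=[S:2]1(=O)[CH2:4][CH:3]=[CH:7][C@@H:9]1C1CC1>>O=[S:2]=O.C1CC1/[CH:9]=[CH:7]/[CH:3]=[CH2:4]`. As drawn, from left to right, this step is a cheletropic loss of sulfur dioxide from a 3-sulfolene to a diene.

The starting material is built on a ring of five atoms, one sulfur and four carbons. Going round it from the sulfur, S2 is bonded to C4, a methylene carbon with two hydrogens. C4 is bonded to C3, and C3 carries one hydrogen and a double bond to C7, which also carries one hydrogen. C7 is bonded to C9, and C9 is bonded back to S2. C9 bears one hydrogen and the cyclopropyl group, and it is the one stereocentre drawn in the molecule. The two carbons on sulfur differ: C4 has two hydrogens, while C9 has one hydrogen and a carbon substituent. The ring double bond C3-C7 lies between them and carries nothing beyond its hydrogens.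

Five bonds change. C4-S2 breaks and C9-S2 breaks, and the sulfur leaves with its two oxygens as sulfur dioxide. C4-C3 rises to a double bond, C7-C9 rises to a double bond, and C3-C7 drops to a single bond. The organic product is an open chain of four carbons with two double bonds: C4 is now a terminal methylene, and C9 bears the cyclopropyl group and one hydrogen and is no longer a stereocentre. The C7-C9 double bond is drawn trans.

The geometries come from B3LYP-D3(BJ)/def2-SVP; the barriers, electronic energies in the gas phase, count from the reactant at its lowest located minimum. Between B3LYP-D3(BJ)/def2-SVP and B3LYP-D3(BJ)/def2-TZVP this step's barrier moves by +4.0 kcal/mol: from 17.2 kcal/mol to 21.2 kcal/mol. Over 477 steps of the class, computed alike, that change has a median of +5.2 kcal/mol; its middle eight tenths run from +3.7 kcal/mol to +6.3 kcal/mol: this step lies inside that span. For a next step of this class computed alike: add the class's median to the barrier at B3LYP-D3(BJ)/def2-SVP and allow for 1.5 kcal/mol: so near the sum came to the barrier at B3LYP-D3(BJ)/def2-TZVP in eight of ten or more of these steps. For this step the sum is 22.4 kcal/mol and the barrier at B3LYP-D3(BJ)/def2-TZVP 21.2 kcal/mol: 1.2 kcal/mol apart, within the allowance. B3LYP-D3(BJ)/def2-TZVP puts this step's barrier too low: on the same geometries ωB97M-V/def2-TZVP gives 30.5 kcal/mol.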